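At the reactant end of the path, before any bond has started to change, the two molecules are still separate, and the step as drawn is `[CH2:5]=[N+:8]=[N-:2].CS[C:1](C)=[CH2:7]>>CS[C@:1]1(C)[CH2:5][N:8]=[N:2][CH2:7]1`. As drawn, from left to right, this step is a 1,3-dipolar cycloaddition of a diazo compound to an alkene. The diazo compound `[CH2:5]=[N+:8]=[N-:2]` is a chain of three heavy atoms. C5 is a methylene carbon with two hydrogens; N8, the central nitrogen, bears the formal positive charge; N2, the terminal nitrogen, bears the formal negative charge and carries no substituent. The alkene `[CH2:7]=[C:1](C)SC` has its double bond between C1 and C7. C7 is a methylene end with two hydrogens. C1 carries no hydrogen: it holds a methyl group and a methylthio group, whose sulfur is bonded directly to C1 and bears a methyl group of its own. Both substituents of the alkene therefore stand on C1. The sulfur and the methyl carbon on C1 are neighbours of a reacting atom, and neither takes part in a bond that changes.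

Two bonds form in this step. C5-C1 joins the carbon end of the diazo compound to the substituted carbon of the alkene. N2-C7 joins the terminal nitrogen to the methylene end of the alkene. C5-N8 drops to a single bond, and C1-C7 drops to a single bond. N8-N2 is drawn as a double bond in the reactant and in the product. The product `CS[C:1]1(C)[CH2:5][N:8]=[N:2][CH2:7]1` carries no formal charge on N8 or N2. In this product a ring closes through C1, C5, N8, N2 and C7. Within the ring, the connection from C5 to C7 runs through N8 and N2 on one side and through C1 on the other. C5 and C7 each keep their two hydrogens. The methyl and methylthio groups stay on C1, which is now a ring carbon bonded to four non-hydrogen atoms; its two ring arms are identical, so the stereo mark drawn there comes only from the atom labels. At the saddle point the reacting atoms form a ring of five atoms.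

How far a bond has come means the share that it has made of its change in Wiberg bond order between the path's two ends; energies are electronic, at B3LYP-D3(BJ)/def2-SVP, in the gas phase, counted from the complex of the two partners. 19.9 kcal/mol is the barrier, -25.4 kcal/mol the reaction energy. The saddle point in numbers: C5-C1 2.23 Å (bond order 0.35) and N2-C7 2.25 Å (bond order 0.33). At the saddle point the two forming bonds have come 35% of their way on the mean; its class, 657 steps computed alike, has a median of 34%, with eight of ten from 27% to 39%: this step lies inside that span. Of these steps the half with a reaction energy of -23.3 kcal/mol or under has its saddle points at a median of 32%, the other half at 37%: in this class the bonds have come less far at the saddle points of the more downhill steps; this step is of the more downhill half. Its class beside two others computed alike, in the order of their median reaction energies; each gives that median and the median of how far the bonds have come at the saddle points: 258 steps of the kind a 1,3-dipolar cycloaddition of an azomethine ylide to an alkene: -43.0 kcal/mol, 27%; this step's own class, 657 steps: -23.3 kcal/mol, 34%; 74 steps of the kind a loss of dinitrogen from a 2,5-disubstituted tetrazole to a nitrile imine: +20.4 kcal/mol, 68%. Eight of ten or more of the steps of this step's class keep within 7 points of its median; allow for as much on a next step of the class; less far the more downhill that next step is. B3LYP-D3(BJ)/def2-SVP puts this step's reaction energy too high: on the same geometries ωB97M-V/def2-TZVP gives -32.7 kcal/mol. At ωB97M-V/def2-TZVP the median reaction energy for this step's class would be about -31 kcal/mol in place of -23.3 kcal/mol. At ωB97M-V/def2-TZVP the median reaction energy for the 1,3-dipolar cycloaddition of an azomethine ylide to an alkene would be about -52 kcal/mol in place of -43.0 kcal/mol.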